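`CO[C:6](/[CH:7]=[CH:3]\[CH:8]=[CH2:4])=[CH2:5]>>CO[C:6]1=[CH:7][CH:3]=[CH:8][CH2:4][CH2:5]1`

`FC(F)(F)[C:6](/[CH:7]=[CH:3]\[CH:8]=[CH2:4])=[CH2:5]>>FC(F)(F)[C:6]1=[CH:7][CH:3]=[CH:8][CH2:4][CH2:5]1`

As drawn, from left to right, either reaction is a 6 pi electrocyclic ring closure.

The methoxy member and the trifluoromethyl member share one carbon skeleton: an open chain of six carbon atoms, running C5, C6, C7, C3, C8, C4, with three conjugated double bonds that join C5 to C6, C7 to C3 and C8 to C4. The atoms C5 and C4 are the methylene ends of this chain. In both reactions C4-C5 forms between these ends, and a ring closes. No bond breaks outright. Along the chain, C6-C5 drops to a single bond, C3-C7 drops to a single bond, and C4-C8 drops to a single bond. C7-C6 rises to a double bond, and C8-C3 rises to a double bond. The one group that is changed sits on C6: a methoxy group, attached through its oxygen, in the methoxy member, and a trifluoromethyl group, attached through its carbon, in the trifluoromethyl member. C6 is an inner atom of the chain and takes part in no new bond. It stands directly next to C5, one of the two atoms of the new bond. Each product is a cyclohexadiene, a six-membered carbon ring with two conjugated double bonds and two neighbouring methylene groups, and the group stays on a carbon of one of the double bonds.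

The numbers compared are electronic energies at B3LYP-D3(BJ)/def2-SVP; which barrier is the lower is said only for gaps over 1.0 kcal/mol; each structure is the one optimised in the gas phase, with the solvent model added by a single-point calculation; the two barriers have the same kind of zero: the reactant at its lowest located minimum.

The methoxy member comes to a barrier of 29.8 kcal/mol in the gas phase, the trifluoromethyl member to one of 24.0 kcal/mol: the trifluoromethyl member has the lower barrier, by 5.8 kcal/mol.

The methoxy member's barrier stands at 29.8 kcal/mol and the trifluoromethyl member's at 23.7 kcal/mol in a conductor-like polarizable continuum model of toluene: the trifluoromethyl member has the lower barrier, by 6.1 kcal/mol.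

From the gas phase to the conductor-like model of toluene the methoxy member's barrier moves by 0.0 kcal/mol and the trifluoromethyl member's by -0.3 kcal/mol; the trifluoromethyl member's barrier less the methoxy member's makes a gap of -5.8 kcal/mol before the change and of -6.1 kcal/mol after, a move of 0.3 kcal/mol.

Across 108 counted pairs of 88 reactions in this class, 0.1 kcal/mol is the median size of a barrier's move and 0.1 kcal/mol that of a gap's; eight of ten gaps move by 0.3 kcal/mol or less; where the gap is called in the gas phase, in 74 pairs, the order holds in the conductor-like model of toluene in 70, turns in none and is too close to call in 4; the count takes in this pair too.

When a further pair of the class is taken up, the estimate of the gap in the conductor-like model of toluene is the gap in the gas phase, to within 0.3 kcal/mol in eight cases of ten; a single barrier moves no further here than a gap: 0.1 kcal/mol in the median against 0.1 kcal/mol; none of these numbers says how accurate the continuum model is.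

Here the gap moves by 0.3 kcal/mol, which is within the allowance of 0.3 kcal/mol; and the order stands: the lower barrier is the trifluoromethyl member's in the gas phase and in the conductor-like model of toluene.

How often such an estimate holds was counted on some computed cases of the class; for further cases it may hold less often.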